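The reaction as drawn is `Cc1ccc(S(=O)(=O)N2c3ccccc3C(=O)C3=C[c:2]4c5c(cc(O)c(O)c5c(O)[c:1]([O:6][C:9](C)(C)[CH:4]=[CH2:10])[cH:7]4)[C@@H]32)cc1>>Cc1ccc(S(=O)(=O)N2c3ccccc3C(=O)C3=C[C:2]4=c5c(cc(O)c(O)c5=C(O)[C:1](=[O:6])[C@@H:7]4[CH2:10][CH:4]=[C:9](C)C)[C@@H]32)cc1`. On the left, the ring carbon C1 bears the ether oxygen O6, and O6 is joined to C9, a carbon that carries two methyl groups and the vinyl group made up of C4 and C10. One neighbour of C1 is C7, which bears a hydrogen and is bonded to C2; the other neighbour of C1 bears a hydroxyl group. The change drawn is a Claisen shift of an allyl aryl ether. One bond forms, C10-C7, and one breaks, C9-O6. In the product, C7 bears its hydrogen and C10, and C9, with its two methyl groups, is bonded to C4 and no longer to oxygen. As drawn, O6-C1 becomes double, C4-C9 becomes double, and C10-C4 turns into a single bond, as do C1-C7 and C7-C2. Here, Wiberg bond orders were taken from GFN2-xTB. What do the two drawn bonds look like at the transition state, and how do the neighbouring bonds stand there? Two lengths frame the question: C9-O6 measuring 1.46 Å at the start of the path and C10-C7 measuring 1.57 Å at the path's product end. The transition state has 2.17 Å for C10-C7 and 2.29 Å for C9-O6 at the transition state. Its two drawn bonds carry a bond order of 0.34 for C10-C7 and a bond order of 0.19 for C9-O6. On the ring side, the same saddle point has a bond order of 1.44 for O6-C1, a bond order of 1.15 for C1-C7 and a bond order of 1.27 for C7-C2. In the chain through C4, it has a bond order of 1.46 for C4-C9 and a bond order of 1.44 for C10-C4. How large is the barrier, and where does the step finish? For the energies, the zero is the minimum on the reactant side, with gas-phase electronic energy, where nothing else is named. The origin of energies and geometries is OrbMol v2 (a neural network potential). The step has a 34.3 kcal/mol barrier. It closes with a reaction energy of 13.1 kcal/mol, from start to end of the path. A single starting conformer lies behind the barrier. The potential imitates ωB97M-V with def2-TZVPD. One shift fitted to DFT on steps of this kind lowered the energy of the saddle point by three tenths of a kcal/mol.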